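The bonds to make and break are the ones in `C[C:9](=[CH2:6])[C-:5](C1CC1)[N+:3](C)=[CH2:1]>>C[C:9]1=[C:5](C2CC2)[N:3](C)[CH2:1][CH2:6]1`. C1-C6 forms. C9-C6 drops to a single bond, N3-C1 drops to a single bond, and C5-C9 rises to a double bond. The atoms are linked in an open chain: C6 to C9, C9 to C5, C5 to N3, N3 to C1. C5 carries the formal negative charge and the cyclopropyl group, N3 carries the formal positive charge and a methyl group, and C9 carries the other methyl group. Joining the two methylene ends, C1 and C6, closes the chain. The product is a five-membered ring with one nitrogen and no formal charges, and the cyclopropyl group comes through unchanged as drawn.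

The step drawn here, read from left to right, is a 1,5-electrocyclisation of a C-vinyl azomethine ylide.

How high is the climb from the open chain to the ring? When a chemist asks for "the barrier", which number is meant? How far does that number move with the kind of energy, and how far with the method used on the same geometries?

To pin the question down, unless something else is named, an energy here is an electronic energy at ωB97M-V/def2-TZVP on geometries from B3LYP-D3(BJ)/def2-SVP in the gas phase and a barrier is counted from the reactant at its lowest located minimum. The ring closure faces a barrier that comes to 8.3 kcal/mol in electronic energy above the reactant at its lowest located minimum at ωB97M-V/def2-TZVP//B3LYP-D3(BJ)/def2-SVP in the gas phase.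

Now the kinds of energy, one at a time. With zero-point energy counted, the ring closure has a barrier that comes to 8.1 kcal/mol in electronic energy with zero-point energy above the reactant at its lowest located minimum at ωB97M-V/def2-TZVP//B3LYP-D3(BJ)/def2-SVP in the gas phase. Turning to enthalpy, the step shows a barrier that comes to 7.7 kcal/mol in enthalpy above the reactant at its lowest located minimum at ωB97M-V/def2-TZVP//B3LYP-D3(BJ)/def2-SVP in the gas phase. Free energy brings a barrier that comes to 8.4 kcal/mol in free energy (harmonic, 1 atm) above the reactant at its lowest located minimum at ωB97M-V/def2-TZVP//B3LYP-D3(BJ)/def2-SVP in the gas phase. Treating the low modes separately brings a barrier that comes to 8.3 kcal/mol in free energy (low modes after Grimme, 1 atm) above the reactant at its lowest located minimum at ωB97M-V/def2-TZVP//B3LYP-D3(BJ)/def2-SVP in the gas phase.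

For a dissolved species, the standard state is a fixed reference concentration at which its free energy is quoted. On that footing, the harmonic treatment gives a barrier that comes to 8.4 kcal/mol in free energy (harmonic, 1 M) above the reactant at its lowest located minimum at ωB97M-V/def2-TZVP//B3LYP-D3(BJ)/def2-SVP in the gas phase. The low-mode treatment on the same footing gives a barrier that comes to 8.3 kcal/mol in free energy (low modes after Grimme, 1 M) above the reactant at its lowest located minimum at ωB97M-V/def2-TZVP//B3LYP-D3(BJ)/def2-SVP in the gas phase.

Now the method, with the structures left as they are. Side by side, the barrier in electronic energy above the reactant at its lowest located minimum in the gas phase, always with the saddle point and the minima on both sides as optimised at B3LYP-D3(BJ)/def2-SVP, comes to 8.4 kcal/mol at B3LYP-D3(BJ)/def2-SVP, 9.3 kcal/mol at B3LYP-D3(BJ)/def2-TZVP, 8.7 kcal/mol at M06-2X/6-31G(d), 8.4 kcal/mol at PBE0-D3(BJ)/def2-TZVP and 8.3 kcal/mol at ωB97M-V/def2-TZVP. Taking the methods one at a time, with B3LYP-D3(BJ)/def2-SVP as the reference, B3LYP-D3(BJ)/def2-TZVP//B3LYP-D3(BJ)/def2-SVP moves the barrier, counted from the reactant at its lowest located minimum, by no more than 0.9 kcal/mol, in electronic energy in the gas phase: the two values count as about the same. Next in line, with B3LYP-D3(BJ)/def2-SVP as the reference, M06-2X/6-31G(d)//B3LYP-D3(BJ)/def2-SVP moves the barrier, counted from the reactant at its lowest located minimum, by no more than 0.3 kcal/mol, in electronic energy in the gas phase: the two values count as about the same. For the remaining method, from B3LYP-D3(BJ)/def2-SVP to PBE0-D3(BJ)/def2-TZVP//B3LYP-D3(BJ)/def2-SVP the barrier, counted from the reactant at its lowest located minimum, moves by 0.0 kcal/mol: the two values count as about the same; both barriers are in electronic energy in the gas phase.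

That leaves the ring itself as the place the step leads to. The step has a -46.5 kcal/mol reaction energy in electronic energy between the minima at the two ends of the path at B3LYP-D3(BJ)/def2-SVP in the gas phase. It also has a -52.5 kcal/mol reaction energy in electronic energy between the minima at the two ends of the path at ωB97M-V/def2-TZVP//B3LYP-D3(BJ)/def2-SVP in the gas phase.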